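`C/[CH:6]=[N+:3](/C)[O-:8].CO[CH:7]=[CH2:2]`

The question is where this step reaches its transition state and how high that point stands.

The ring of atoms in which the bonds change is C6, N3, O8, C7 and C2, five atoms in all, and it stands in the reaction as drawn: `C/[CH:6]=[N+:3](/C)[O-:8].CO[CH:7]=[CH2:2]>>CO[C@@H:7]1[O:8][N:3](C)[C@@H:6](C)[CH2:2]1`. The step drawn here, read from left to right, is a 1,3-dipolar cycloaddition of a nitrone to an alkene.

On the left, the nitrone carries C6, N3 and O8 in a row: C6 is doubly bonded to N3, N3 bears a methyl group and the formal positive charge, and O8 is singly bonded to N3 and bears the formal negative charge. C6 also bears a methyl group and one hydrogen. The alkene carries C7 and C2: C7 bears the methoxy group, and C2 is the methylene end. On the right, the same five atoms make up a saturated ring in which O8 is joined to C7 and C6 is joined to C2. In the drawn product, C6 and C7 are both stereocentres.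

Two bonds form, C6-C2 and O8-C7. In the same step C6-N3 drops to a single bond, and C2-C7 drops to a single bond. C6 and O8 are the two ends of the three-atom unit, and C2 and C7 are the two ends of the alkene, so each end of one partner is joined to one end of the other. The transition state on this path is the endo one, with the methoxy group as the reference group.

For the energies, unless the sentence names something else, read every energy as electronic energy at B3LYP-D3(BJ)/def2-SVP in the gas phase and every barrier as measured from the complex of the two partners. For the bonds, bond orders are Wiberg bond orders in the IAO basis. The path has a single stage.

Where does the transition state lie? The transition state is reached at 42% of the stretch of the path in which the bonds change. The atom pairs to look at there are C6 with C2 and O8 with C7. At 42% of the stretch of the path in which the bonds change, the electronic energy at B3LYP-D3(BJ)/def2-SVP in the gas phase is 16.0 kcal/mol above the complex of the two partners, with C6-C2 at 2.14 Å (bond order 0.41), O8-C7 at 2.22 Å (0.29).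

How high is the barrier? The climb comes out as a 16.0 kcal/mol barrier in electronic energy above the complex of the two partners at B3LYP-D3(BJ)/def2-SVP in the gas phase, beside a 19.8 kcal/mol barrier in electronic energy above the complex of the two partners at ωB97M-V/def2-TZVP//B3LYP-D3(BJ)/def2-SVP in the gas phase.

How far have the two forming bonds come at the transition state? The two forming bonds have made 36% of their change in bond order at the transition state, on average: by that measure (under 40% early, over 60% late) it is early; where it lies on the way, in per cent of the stretch, is another measure.

The atom pairs to look at next are once more C6 with C2 and O8 with C7. At 73% of the stretch of the path in which the bonds change, the electronic energy at B3LYP-D3(BJ)/def2-SVP in the gas phase is 0.8 kcal/mol above the complex of the two partners, with C6-C2 at 1.73 Å (bond order 0.85), O8-C7 at 1.92 Å (0.61). At 73% of that stretch the path is not yet at its end: the energy there lies 25.8 kcal/mol above the minimum at the product end of the path. The calculation gives a -25.0 kcal/mol reaction energy in electronic energy between the minima at the two ends of the path at B3LYP-D3(BJ)/def2-SVP in the gas phase.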